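`CC(C(C)C)=[C:8]=[O:9].CO[C:4](C)=[C:3]=O`

Methoxy and methyl sit on C4, and methyl and isopropyl sit on the carbon next to C8: `CC(C(C)C)=[C:8]=[O:9].CO[C:4](C)=[C:3]=O>>CO[C@:4]1(C)/[C:8](=C(\C)C(C)C)[O:9][C:3]1=O`. As drawn, from left to right, this step is a [2+2] cycloaddition of two ketenes to a 4-alkylidene beta-lactone (the diketene type).

Left-hand side, molecule by molecule. `CC(C(C)C)=[C:8]=[O:9]` is a ketene with C8 as its middle carbon: C8 is double-bonded to O9 and also to an unlabelled carbon, the one that carries the methyl and the isopropyl group. That unlabelled carbon has no bond on the list of changes in this step. `CO[C:4](C)=[C:3]=O` is the partner ketene. Its middle carbon is C3, double-bonded to an unlabelled oxygen, and its outer carbon is C4, which holds the methoxy and methyl groups and has no hydrogen on it.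

Note for later: the two ketenes use different pairs of atoms. The ketene of C8 reacts through its carbon-oxygen double bond, C8-O9. The ketene of C3 reacts through its carbon-carbon double bond, C4-C3, and the oxygen on C3 has no bond on the list.

Now the changes, bond by bond. C4-C8 forms, joining the outer carbon of one ketene to the middle carbon of the other. C3-O9 forms, joining the middle carbon of the methoxy-bearing ketene to the oxygen of its partner. C4-C3 drops to a single bond. C8-O9 drops to a single bond.

New in `CO[C@@:4]1(C)[C:3](=O)[O:9]/[C:8]1=C(/C)C(C)C` is a four-membered ring of C4, C8, O9 and C3, with O9 as the ring oxygen. C4 is now a stereocentre carrying methoxy, methyl, C3 and C8; C3 is the ring's carbonyl carbon; C8 holds the double bond that leads out of the ring to the carbon with methyl and isopropyl.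

Gas phase, electronic energies, barriers from the separated molecules; the geometries come from B3LYP-D3(BJ)/def2-SVP. The barrier of this step: 13.0 kcal/mol at B3LYP-D3(BJ)/def2-SVP; 16.0 kcal/mol at B3LYP-D3(BJ)/def2-TZVP; the move, +3.0 kcal/mol. Eight of ten of the 266 steps of its class computed alike show a move between +1.2 kcal/mol and +3.4 kcal/mol, with a median of +2.5 kcal/mol: this step lies inside that span. In eight of ten or more of these steps the class's median, added to the barrier at B3LYP-D3(BJ)/def2-SVP, gave the barrier at B3LYP-D3(BJ)/def2-TZVP to within 1.3 kcal/mol: on a next step of the class computed alike allow for that much. Tried on this step: 15.5 kcal/mol expected, 16.0 kcal/mol found at B3LYP-D3(BJ)/def2-TZVP: off by 0.5 kcal/mol, inside the allowance.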